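`CS/[CH:1]=[CH:2]/[CH2:4][O:3][CH:5]=[CH2:8]`

C8-C1 forms and O3-C4 breaks in `CS/[CH:1]=[CH:2]/[CH2:4][O:3][CH:5]=[CH2:8]>>CS[C@@H:1]([CH2:8][CH:5]=[O:3])[CH:2]=[CH2:4]`. Those are the two bonds to keep an eye on, one between two carbons and one between carbon and oxygen, and both change in the same step.

The starting material is `[CH2:8]=[CH:5][O:3][CH2:4]/[CH:2]=[CH:1]/SC`, an open chain with O3 in its middle and a carbon arm on each side. On one side, O3 is joined to C4, a methylene carbon, and C4 is joined to C2, which is double-bonded to C1. On the other side, O3 is joined to C5, which carries one hydrogen and is double-bonded to C8, a methylene end. C1 carries the one substituent on the chain, a methylthio group, with sulfur directly on C1. The double bond between C1 and C2 is drawn trans, with the methylthio group and C4 on opposite sides.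

On the oxygen side, C5-O3 rises to a double bond and C8-C5 drops to a single bond. On the sulfur side, C4-C2 rises to a double bond and C2-C1 drops to a single bond. At the saddle point, the reacting atoms C1, C2, C4, O3, C5 and C8 form a ring of six atoms, in a boat shape.

The product is `[CH2:4]=[CH:2][C@H:1]([CH2:8][CH:5]=[O:3])SC`. O3 has become the oxygen of an aldehyde group, with C5 as its carbon and C8 as the methylene carbon next to it. C4 is now the methylene end of a vinyl group, and C2 is the inner carbon of that group. The methylthio group stays on C1, which now holds four different groups: a hydrogen, the sulfur, the vinyl group and the arm ending in the aldehyde. The product is drawn with one configuration at that centre.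

As drawn, this reaction is a Claisen-type [3,3]-sigmatropic rearrangement of an allyl vinyl or allyl aryl ether, sulfide or amine; a card of that class is counted over 54 such reactions that we have computed ourselves, each with a path that joins its two ends; all of them are computed here along the path that passes through a boat-shaped saddle point, start from a 6-substituted allyl vinyl ether, and vary in the (E) group on the end carbon of the allyl part. A barrier counts from the minimum at the reactant end of the path; all energies are electronic, at ωB97M-V/def2-TZVP//B3LYP-D3(BJ)/def2-SVP in the gas phase. The card's median barrier is 37.1 kcal/mol, and eight of ten of its barriers lie between 35.6 kcal/mol and 38.0 kcal/mol. Tried on its own members, each left out in turn, the median of the others misses the calculated barrier by 0.7 kcal/mol on the mean; 93% of these estimates lie within two kcal/mol. For this reaction the estimate, the median of the other members, is 37.1 kcal/mol. Its calculated barrier is 37.6 kcal/mol. That lies inside the span of the card's middle eight tenths. The estimate missed by 0.5 kcal/mol, too low; that is about as large as the card's mean error of 0.7 kcal/mol. At the saddle point, for C8-C1 eight of ten of the card's reactions have 2.40 Å to 2.48 Å, the card estimates 2.45 Å, and the calculation gives 2.47 Å; for O3-C4 eight of ten of the card's reactions have 1.98 Å to 2.08 Å, the card estimates 2.03 Å, and the calculation gives 2.08 Å. The saddle point is central, judged by how far the bond changes have come.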